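What did the forecaster have in front of it, and what was missing? It had the drawn structures of two molecules and of their adduct, the list of bonds that change, and the method to be used. It had no energy, no distance and no bond order from the calculation. The whole reaction reads `CC[C:8]1=[CH:5][CH:7]=[CH:6]C1.N#C/[CH:1]=[CH:2]/Cl>>CC[C@:8]12C[C@H:6]([CH:7]=[CH:5]1)[C@@H:2](Cl)[C@@H:1]2C#N`. For naming, partner A is `CC[C:8]1=[CH:5][CH:7]=[CH:6]C1`, which bears C5, C6, C7 and C8, and partner B is `N#C/[CH:1]=[CH:2]/Cl`, which bears C1 and C2.

The drawing alone says this. Partner A is a five-membered ring with two double bonds and an ethyl group on C8. Partner B is a two-carbon alkene with a cyano group on C1 and a chlorine on C2. Two new bonds are needed: C8-C1 forms and C6-C2 forms. In the diene, C8-C5 drops to a single bond and C7-C6 drops to a single bond, while C5-C7 rises to a double bond. In the alkene, C1-C2 drops to a single bond. In the adduct C8 bears four carbon neighbours.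

From there the forecaster reasoned toward distances. It thought that the ethyl group would make the far diene end, C6, the more nucleophilic one. It reasoned that the alkene carbon beta to the cyano group, C2, should be the more electrophilic one. The forecaster concluded that C6-C2 should be the closer of the two contacts at the saddle point. For C8-C1 it expected a poorer orbital match and a hindered approach at a carbon that would become quaternary, so that this contact should stay wider.

On the barrier, the forecaster argued that the chlorine on C2 and the ethyl group on C8 would each add resistance. It thought that the dispersion correction and the small basis would take some of that back. On the position of the saddle point, the forecaster judged that such distances and a strongly exothermic reaction should place it midway between reactants and adduct.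

Now the questions, one at a time. What is the shape of the path? In the calculation, the path has a single stage, and the saddle point, an endo ring of six reacting atoms, carries a single imaginary frequency of 446i cm-1.

How wide is the contact at the ethyl-bearing carbon? The optimised structure has C8-C1 measuring 2.37 Å at the transition state. The forecast of 2.45 Å for C8-C1 came out 0.08 Å too long, which counts as a hit.

And the other contact? The same geometry shows C6-C2 measuring 2.12 Å. On this second distance, the forecast of 2.15 Å for C6-C2 came out 0.03 Å too long, which counts as a hit.

Which way do electrons move? For that the frontier orbitals have to be known, and a convention is needed once energies come in: barriers are counted from the separated molecules; unless something else is named they are given in electronic energy, in the gas phase, at B3LYP-D3(BJ)/def2-SVP. Computed for the separate molecules, the gap from the HOMO of partner A to the LUMO of partner B, 3.8 eV, is smaller than the gap from the HOMO of partner B to the LUMO of partner A, 7.2 eV. A charge needs its definition as well: by bond order is meant the Wiberg bond order in the IAO basis, by charge the IAO charge. At the saddle point itself partner A has given up 0.21 e of charge at the transition state.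

How high is the climb? The ascent to the saddle point comes out as an 8.2 kcal/mol barrier in electronic energy above the separated molecules at B3LYP-D3(BJ)/def2-SVP in the gas phase. As to that height, the blind forecast of 17.0 kcal/mol for the barrier in electronic energy above the separated molecules at B3LYP-D3(BJ)/def2-SVP in the gas phase came out 8.8 kcal/mol too high. Beyond the saddle point the adduct lies at a reaction energy of -29.8 kcal/mol in electronic energy between the separate, relaxed molecules of the two sides at B3LYP-D3(BJ)/def2-SVP in the gas phase.

Where along the way does the saddle point stand? A measure of bonding is required here. By the bond orders, C8-C1 has made 30% of its change in bond order at the transition state, and C6-C2 has made 44% of its change in bond order. The calculation adds that on average the two forming bonds stand at 37% of their change in bond order. Concerning the position, the blind forecast that the transition state would be central does not hold: this is an early transition state.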